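A: Here are the structures: `c1c([c:6](c(CN2CCCC2)cc1NC(=O)C)[O-:3])CN1CCCC1.C[CH2:1][Br:9]>>C1CCCN1Cc1cc(cc([c:6]1[O:3][CH2:1]C)CN1CCCC1)NC(=O)C.[Br-:9]`. The forecaster pictured O3 attacking C1 from the back and expelling bromide in one step.

B: The change drawn is a displacement of halide from an alkyl halide by an aryloxide. Let me read the drawing. O3 carries the negative charge and sits on ring carbon C6. Two arms flank C6, each a methylene group bearing a five-membered nitrogen ring, and an acetamido group stands opposite C6 on the ring. C1 is the methylene carbon of the bromoethane and bears Br9. As drawn, O3-C1 forms and C1-Br9 breaks. What did the forecaster reason about the height of the climb?

A: The forecaster judged O3 to be a relatively weak attacker because its charge should spread into the ring. It expected the methyl group on C1 to add a penalty compared with a methyl halide. The forecaster reasoned that the saddle point should lie above the separated molecules in electronic energy. It argued that joining two species into one should add a cost in entropy on top of that. The forecaster concluded that these two terms would make up the free energy barrier.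

B: And the geometry of the saddle point?

A: The forecaster thought bromide should be a good leaving group. It reasoned that the stabilised oxygen would push the saddle point somewhat later than a harder oxygen would. The forecaster expected a clearly stretched C1-Br9. It also expected O3-C1 to stay well longer than in the product.

B: Now the calculation. What stands behind its numbers?

A: Behind energies and structures stands the neural network potential OrbMol v2. Gas-phase free energy (Grimme's treatment of low modes, 1 atm and 298 K) is meant, measured from the separated molecules, save where noted.

B: How high is the climb?

A: The computation shows a barrier of 16.3 kcal/mol. The blind guess of 15.0 kcal/mol for the barrier lies 1.3 kcal/mol under the calculated value. The barrier belongs to a single starting conformer.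

B: And the balance of the two sides?

A: The step comes out with a reaction energy of -11.0 kcal/mol between the separate, relaxed molecules of both sides.

B: What does the bonding look like at the saddle point?

A: The charges and the Wiberg bond orders are those of GFN2-xTB. The computation gives O3-C1 with a bond order of 0.30 at the transition state, C1-Br9 with a bond order of 0.52 and C6-O3 with a bond order of 1.29.

B: Where does the charge sit?

A: The substrate has given up charge at the saddle point, and the bromoethane has taken up charge at the saddle point.

B: Then the distances, with the carbon-bromine bond taken up now.

A: The optimised structures show C1-Br9 of length 1.98 Å at the start of the path and a C1-Br9 distance of 2.42 Å in the transition structure. The forecast of 2.37 Å for C1-Br9 is 0.05 Å shorter than the calculated value.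

B: And the carbon-oxygen bond that forms?

A: Computed values are an O3-C1 distance of 1.44 Å in the path's last minimum and an O3-C1 distance of 2.09 Å in the transition structure. The guess of 2.02 Å for O3-C1 is 0.07 Å shorter than the calculated value. The potential was trained to match ωB97M-V in def2-TZVPD.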